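Look at the drawing with me: `c1cc(-c2ccn(c2-c2ccc(C(N)=O)cc2C)C[C@@H](O)[C@]([O-:4])([NH2+:6]CCC)OC)ccc1OC.c1c[c:1](=[O:8])[nH:9]cc1>>c1(-c2c(C)cc(C(=O)N)cc2)n(C[C@@H](O)[C@@]([OH:4])(OC)[NH:6]CCC)ccc1-c1ccc(cc1)OC.[c:1]1([n:9]cccc1)[OH:8]`. What sits on the reacting atoms in the substrate? N6 has a positive formal charge and bears a propyl group and two hydrogens, one of them H6. O4 has a negative formal charge. Both stand on one carbon, which also bears a methoxy group and a carbon with a hydroxyl group. And the pyridone? There N9 bears H9 and is bonded to C1, which carries O8 as a carbonyl oxygen.

Now compare the two sides. In the products the former H6 sits on O8 and the former H9 sits on O4. Which bonds have to change? Two bonds form, O4-H9 and H6-O8, and two break, N6-H6 and N9-H9. What happens here is a proton relay through 2-pyridone that turns a zwitterionic tetrahedral adduct into the neutral one.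

So you have two hydrogens and four bonds to watch. At the saddle point, does each hydrogen sit nearer its old partner or its new one? Do the two hydrogens look alike? How high is the barrier?

Take the breaking bonds. In the reactants you find N6-H6 of length 1.04 Å at the path's reactant end and N9-H9 measuring 1.05 Å at the path's start. And at the transition state? N9-H9 at the saddle point, 1.34 Å, is longer than N6-H6, 1.11 Å.

Turn to the forming bonds. H6-O8 at the saddle point, 1.45 Å, is longer than O4-H9, 1.15 Å. In the products you see O4-H9 measuring 0.99 Å in the path's last minimum and H6-O8 measuring 1.00 Å in the path's last minimum.

Lengths alone are one view of the bonding, and for a second view you need bond orders: GFN2-xTB yielded the Wiberg bond orders. What do the bonds to H9 look like at the saddle point? They show an O4-H9 bond order of 0.50 at the saddle and an N9-H9 bond order of 0.36. And the bonds to H6? Here you read an H6-O8 bond order of 0.22 and an N6-H6 bond order of 0.67.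

One more bond deserves your attention. O8-C1 is drawn double on the left and single on the right, so what does the calculation make of it? It has an O8-C1 bond order of 1.37.

That leaves the energy, so how high is the barrier? Here barriers start from the reactant-side minimum, as gas-phase electronic energy, unless noted; in that minimum the molecules lie together as a single complex. Both geometries and energies were obtained with a neural network potential, OrbMol v2. For this step the computation yields a barrier of 4.4 kcal/mol. And where does the step come out? The answer is a reaction energy of -2.4 kcal/mol, from one end of the path to the other, with the products together as one complex. The path was followed from a single starting conformer. The potential was built to copy ωB97M-V with def2-TZVPD. To match DFT on similar steps, the energy of the saddle point was lowered by three tenths of a kcal/mol.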